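`C[c:7]1[cH:4][cH:1]c(=O)o[cH:6]1.CO[C:9]#[C:5]C`

Two new bonds have to be made, C1-C9 and C6-C5, and none is marked as breaking. The partners are the six-membered ring lactone `C[c:7]1[cH:4][cH:1]c(=O)o[cH:6]1` and the alkyne `CO[C:9]#[C:5]C`. In the lactone, C1 stands next to the carbonyl carbon and C6 next to the ring oxygen; between them runs the chain C1, C4, C7, C6, and C7 bears a methyl group. In the alkyne, C9 bears the methoxy group and C5 a methyl group. As drawn, C1-C4 drops to a single bond, C4-C7 rises to a double bond, C7-C6 drops to a single bond, and the triple bond C9-C5 is left as a double bond. The product `CO[C:9]1=[C:5](C)[C@H:6]2OC(=O)[C@@H:1]1[CH:4]=[C:7]2C` is bicyclic, with the lactone unit as a bridge between C1 and C6.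

The saddle point and the minima on both sides of it were optimised at B3LYP-D3(BJ)/def2-SVP in the gas phase; every other level is a single point on those geometries. How high is the barrier of this step, and by how much does the number differ from one level to another? As for the convention, barriers are counted from the complex of the two partners; unless something else is named they are given in electronic energy, in the gas phase, at B3LYP-D3(BJ)/def2-SVP.

The shifts come before the barriers. The dispersion term can be taken by itself: at B3LYP-D3(BJ)/def2-SVP, in electronic energy, the D3(BJ) dispersion term lowers the barrier, counted from the complex of the two partners, by 2.9 kcal/mol. Next comes another level of theory: in electronic energy in the gas phase, the change from B3LYP-D3(BJ)/def2-SVP to PBE0-D3(BJ)/def2-TZVP//B3LYP-D3(BJ)/def2-SVP lowers the barrier, counted from the complex of the two partners, by 2.4 kcal/mol. For the remaining level with a shift of its own, in electronic energy in the gas phase, the change from B3LYP-D3(BJ)/def2-SVP to ωB97X-D/6-311+G(d,p)//B3LYP-D3(BJ)/def2-SVP raises the barrier, counted from the complex of the two partners, by 3.7 kcal/mol.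

Now the barriers themselves. At the geometry's own level the calculation finds a barrier in electronic energy above the complex of the two partners at B3LYP-D3(BJ)/def2-SVP in the gas phase that comes to 28.1 kcal/mol. With the dispersion term left out, the result is a barrier in electronic energy above the complex of the two partners at B3LYP/def2-SVP//B3LYP-D3(BJ)/def2-SVP in the gas phase that comes to 31.0 kcal/mol. The second basis set yields a barrier in electronic energy above the complex of the two partners at B3LYP-D3(BJ)/def2-TZVP//B3LYP-D3(BJ)/def2-SVP in the gas phase that comes to 29.1 kcal/mol. The next single points give a barrier in electronic energy above the complex of the two partners at PBE0-D3(BJ)/def2-TZVP//B3LYP-D3(BJ)/def2-SVP in the gas phase that comes to 25.7 kcal/mol. The series closes with a barrier in electronic energy above the complex of the two partners at ωB97X-D/6-311+G(d,p)//B3LYP-D3(BJ)/def2-SVP in the gas phase that comes to 31.8 kcal/mol.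

What does the step release between its two end points? At the geometry's own level the computed value is a reaction energy in electronic energy between the minima at the two ends of the path at B3LYP-D3(BJ)/def2-SVP in the gas phase that comes to -35.7 kcal/mol. Then comes a reaction energy in electronic energy between the minima at the two ends of the path at B3LYP/def2-SVP//B3LYP-D3(BJ)/def2-SVP in the gas phase that comes to -33.1 kcal/mol. The following entry is a reaction energy in electronic energy between the minima at the two ends of the path at B3LYP-D3(BJ)/def2-TZVP//B3LYP-D3(BJ)/def2-SVP in the gas phase that comes to -31.3 kcal/mol. After it stands a reaction energy in electronic energy between the minima at the two ends of the path at PBE0-D3(BJ)/def2-TZVP//B3LYP-D3(BJ)/def2-SVP in the gas phase that comes to -43.1 kcal/mol. The final single points give a reaction energy in electronic energy between the minima at the two ends of the path at ωB97X-D/6-311+G(d,p)//B3LYP-D3(BJ)/def2-SVP in the gas phase that comes to -39.6 kcal/mol.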